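`C=C[C:3]#[N+:5][O-:9].CC(C)/[CH:1]=[CH:6]/[N+](=O)[O-]`

Notes to self, nitrile oxide plus nitroalkene. Ring of reacting atoms at the saddle point: five atoms, namely C3, N5, O9, C6 and C1. The whole step is `C=C[C:3]#[N+:5][O-:9].CC(C)/[CH:1]=[CH:6]/[N+](=O)[O-]>>C=C[C:3]1=[N:5][O:9][C@H:6]([N+](=O)[O-])[C@H:1]1C(C)C`.

Reading the drawn structures. The nitrile oxide `C=C[C:3]#[N+:5][O-:9]` carries a vinyl group on C3, a formal plus on N5 and a formal minus on O9. The alkene `CC(C)/[CH:1]=[CH:6]/[N+](=O)[O-]` has the isopropyl group on C1 and the nitro group on C6. C3-C1 forms and O9-C6 forms, two new bonds in the same step. C3-N5 is drawn triple in the reactant and double in the product. C1-C6 drops to a single bond. The product `C=C[C:3]1=[N:5][O:9][C@H:6]([N+](=O)[O-])[C@H:1]1C(C)C` is a five-membered heterocycle that keeps the vinyl group on C3, with the isopropyl group on the neighbouring ring carbon and the nitro group on the carbon next to oxygen.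

All stationary points were optimised once, at B3LYP-D3(BJ)/def2-SVP in the gas phase; every other level named below is a single point on those structures.

Questions to keep open while going through this. How high is the barrier at the level of the geometries? How does the number differ when the same structures are re-evaluated elsewhere? And what does the reaction energy do alongside?

Convention before any energy: what follows is electronic energy at B3LYP-D3(BJ)/def2-SVP in the gas phase wherever nothing else is named, with each barrier counted from the separated molecules. For the climb to the saddle point the calculation gives a barrier of 8.7 kcal/mol in electronic energy above the separated molecules at B3LYP-D3(BJ)/def2-SVP in the gas phase. On the product side there is a reaction energy of -43.6 kcal/mol in electronic energy between the separate, relaxed molecules of the two sides at B3LYP-D3(BJ)/def2-SVP in the gas phase.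

Now the same basis set with the dispersion correction left out of the name. Here I get a barrier of 17.2 kcal/mol in electronic energy above the separated molecules at B3LYP/def2-SVP//B3LYP-D3(BJ)/def2-SVP in the gas phase, paired with a reaction energy of -34.5 kcal/mol in electronic energy between the separate, relaxed molecules of the two sides at B3LYP/def2-SVP//B3LYP-D3(BJ)/def2-SVP in the gas phase. As a shift, going from B3LYP-D3(BJ)/def2-SVP to B3LYP/def2-SVP//B3LYP-D3(BJ)/def2-SVP, in electronic energy in the gas phase, raises the barrier, counted from the separated molecules, by 8.5 kcal/mol.

Next, the other uncorrected level. The single points yield a barrier of 16.1 kcal/mol in electronic energy above the separated molecules at B3LYP/6-31G(d)//B3LYP-D3(BJ)/def2-SVP in the gas phase, along with a reaction energy of -37.6 kcal/mol in electronic energy between the separate, relaxed molecules of the two sides at B3LYP/6-31G(d)//B3LYP-D3(BJ)/def2-SVP in the gas phase. Going from B3LYP-D3(BJ)/def2-SVP to B3LYP/6-31G(d)//B3LYP-D3(BJ)/def2-SVP, in electronic energy in the gas phase, raises the barrier, counted from the separated molecules, by 7.4 kcal/mol.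

Back to the corrected kind, with the triple-zeta basis set. The result is a barrier of 12.1 kcal/mol in electronic energy above the separated molecules at B3LYP-D3(BJ)/def2-TZVP//B3LYP-D3(BJ)/def2-SVP in the gas phase, and going from B3LYP-D3(BJ)/def2-SVP to B3LYP-D3(BJ)/def2-TZVP//B3LYP-D3(BJ)/def2-SVP, in electronic energy in the gas phase, raises the barrier, counted from the separated molecules, by 3.5 kcal/mol. The product side comes out as a reaction energy of -38.6 kcal/mol in electronic energy between the separate, relaxed molecules of the two sides at B3LYP-D3(BJ)/def2-TZVP//B3LYP-D3(BJ)/def2-SVP in the gas phase.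

Then the two remaining levels. One of them has a barrier of 8.7 kcal/mol in electronic energy above the separated molecules at PBE0-D3(BJ)/def2-SVP//B3LYP-D3(BJ)/def2-SVP in the gas phase and a reaction energy of -50.0 kcal/mol in electronic energy between the separate, relaxed molecules of the two sides at PBE0-D3(BJ)/def2-SVP//B3LYP-D3(BJ)/def2-SVP in the gas phase. Going from B3LYP-D3(BJ)/def2-SVP to PBE0-D3(BJ)/def2-SVP//B3LYP-D3(BJ)/def2-SVP, in electronic energy in the gas phase, moves the barrier, counted from the separated molecules, by 0.0 kcal/mol, which counts as about the same. The other has a barrier of 14.3 kcal/mol in electronic energy above the separated molecules at M06-2X/6-311+G(d,p)//B3LYP-D3(BJ)/def2-SVP in the gas phase and a reaction energy of -49.7 kcal/mol in electronic energy between the separate, relaxed molecules of the two sides at M06-2X/6-311+G(d,p)//B3LYP-D3(BJ)/def2-SVP in the gas phase. For that one, going from B3LYP-D3(BJ)/def2-SVP to M06-2X/6-311+G(d,p)//B3LYP-D3(BJ)/def2-SVP, in electronic energy in the gas phase, raises the barrier, counted from the separated molecules, by 5.7 kcal/mol.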